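`CC[C:5]([CH:1]=[CH2:4])=[CH2:8].O=C/[CH:2]=[CH:9]/Cl`

Let us draw the ring in which the bonds change: C4, C1, C5, C8, C2 and C9, six atoms at the transition state, endo, with the diene s-cis. The diene is `[CH2:4]=[CH:1][C:5](=[CH2:8])CC`, with an ethyl group on C5. Its partner is `O=C/[CH:2]=[CH:9]/Cl`, where C2 bears the aldehyde group and C9 the chlorine. Two bonds form: C4-C9 closes at one end of the diene and C8-C2 closes at the other. C4-C1 drops to a single bond, C5-C8 drops to a single bond, and C9-C2 drops to a single bond. C1-C5 rises to a double bond. What we get is the cyclohexene `CCC1=CC[C@@H](Cl)[C@H](C=O)C1`.

Now we ask how high the saddle point lies. What does that question mean when the same saddle point can be quoted in several kinds of energy and from two starting points? We need a convention before any number goes on the board: barriers are counted from the separated molecules; unless something else is named they are given in electronic energy, in the gas phase, at ωB97M-V/def2-TZVP//B3LYP-D3(BJ)/def2-SVP.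

In that convention the calculation gives a 16.6 kcal/mol barrier in electronic energy above the separated molecules at ωB97M-V/def2-TZVP//B3LYP-D3(BJ)/def2-SVP in the gas phase. We walk from there through the kinds of energy, keeping the zero where it is. With the vibrational ground state included we have an 18.3 kcal/mol barrier in electronic energy with zero-point energy above the separated molecules at ωB97M-V/def2-TZVP//B3LYP-D3(BJ)/def2-SVP in the gas phase. The thermal step comes next, and we write a 17.5 kcal/mol barrier in enthalpy above the separated molecules at ωB97M-V/def2-TZVP//B3LYP-D3(BJ)/def2-SVP in the gas phase. Then the free energy, where the computed value is a 31.4 kcal/mol barrier in free energy (harmonic, 1 atm) above the separated molecules at ωB97M-V/def2-TZVP//B3LYP-D3(BJ)/def2-SVP in the gas phase. How do the low modes enter? Treated the other way, they leave us with a 32.1 kcal/mol barrier in free energy (low modes after Grimme, 1 atm) above the separated molecules at ωB97M-V/def2-TZVP//B3LYP-D3(BJ)/def2-SVP in the gas phase.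

The standard state is the concentration or pressure at which every species is taken to be present when a free energy is quoted. Changing it in the harmonic treatment, we obtain a 29.5 kcal/mol barrier in free energy (harmonic, 1 M) above the separated molecules at ωB97M-V/def2-TZVP//B3LYP-D3(BJ)/def2-SVP in the gas phase.

Now the other question: from where do we count? The two partners can form a complex before they react, and that complex is a zero of its own. Starting there, the same saddle point shows an 18.5 kcal/mol barrier in electronic energy above the complex of the two partners at ωB97M-V/def2-TZVP//B3LYP-D3(BJ)/def2-SVP in the gas phase. For the free energy from that zero we write a 23.0 kcal/mol barrier in free energy (harmonic, 1 M) above the complex of the two partners at ωB97M-V/def2-TZVP//B3LYP-D3(BJ)/def2-SVP in the gas phase.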